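In `CC[N+:2](=[CH2:7])[O-:5].C[CH:4]=[CH2:8]>>CC[N:2]1[CH2:7][C@@H:4](C)[CH2:8][O:5]1`, the left partner is a nitrone: N2 carries an ethyl group, a single bond to O5 and a double bond to the methylene end C7. N2 bears the positive formal charge and O5 the negative one. The right partner is propene, with a methyl group on C4 and a plain methylene end at C8. C7-C4 and O5-C8 form, and C7-N2 and C4-C8 each drop to a single bond, so a five-membered ring closes through N2. The step drawn here, read from left to right, is a 1,3-dipolar cycloaddition of a nitrone to an alkene.

The forecaster reasoned that neither partner was strongly polarized. It reasoned that the alkyl group on the nitrone and a simple terminal alkene left a moderate frontier-orbital gap. The methyl group on C4 should raise the filled orbital of the alkene a little. It should also add some cost at the forming C7-C4 bond. The barrier should then be the one typical of a nitrone adding to a simple terminal alkene. The forecaster reasoned that a carbon-carbon pi bond and a carbon-nitrogen pi bond would be traded for two new sigma bonds. It mistakenly took loss of the charge separation in the nitrone to cost a little, when the cost lies in losing the nitrone's pi delocalization. The step should still be clearly exothermic.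

What follows is electronic energy at ωB97M-V/def2-TZVP on geometries from B3LYP-D3(BJ)/def2-SVP in the gas phase, with each barrier counted from the separated molecules, wherever nothing else is named. The calculation assigns the saddle point a barrier of 15.2 kcal/mol at ωB97M-V/def2-TZVP//B3LYP-D3(BJ)/def2-SVP in the gas phase, in electronic energy, above the separated molecules. The blind forecast of 16.0 kcal/mol for the barrier in electronic energy above the separated molecules at ωB97M-V/def2-TZVP//B3LYP-D3(BJ)/def2-SVP in the gas phase lies 0.8 kcal/mol over the calculated value and counts as a hit.

What that barrier means depends on the kind of energy. Vibrations enter with a barrier of 16.9 kcal/mol at ωB97M-V/def2-TZVP//B3LYP-D3(BJ)/def2-SVP in the gas phase, in electronic energy with zero-point energy, above the separated molecules. At B3LYP-D3(BJ)/def2-SVP in the gas phase, electronic energy with zero-point energy in place of electronic energy raises the barrier, counted from the separated molecules, by 1.7 kcal/mol. Next comes a barrier of 16.1 kcal/mol at ωB97M-V/def2-TZVP//B3LYP-D3(BJ)/def2-SVP in the gas phase, in enthalpy, above the separated molecules. At B3LYP-D3(BJ)/def2-SVP in the gas phase, enthalpy in place of electronic energy moves the barrier, counted from the separated molecules, by 0.9 kcal/mol: the two values count as about the same. The step to free energy brings a barrier of 29.4 kcal/mol at ωB97M-V/def2-TZVP//B3LYP-D3(BJ)/def2-SVP in the gas phase, in free energy (harmonic, 1 atm), above the separated molecules. At B3LYP-D3(BJ)/def2-SVP in the gas phase, free energy (harmonic, 1 atm) in place of electronic energy raises the barrier, counted from the separated molecules, by 14.2 kcal/mol.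

The treatment of low modes after Grimme gives each vibration an entropy between that of a harmonic oscillator and that of a free rotor, nearer the rotor the softer the vibration, while zero-point energy and enthalpy stay harmonic. This treatment yields a barrier of 29.5 kcal/mol at ωB97M-V/def2-TZVP//B3LYP-D3(BJ)/def2-SVP in the gas phase, in free energy (low modes after Grimme, 1 atm), above the separated molecules. A change of standard state then brings a barrier of 27.5 kcal/mol at ωB97M-V/def2-TZVP//B3LYP-D3(BJ)/def2-SVP in the gas phase, in free energy (harmonic, 1 M), above the separated molecules. At B3LYP-D3(BJ)/def2-SVP in the gas phase, free energy (harmonic, 1 M) in place of electronic energy raises the barrier, counted from the separated molecules, by 12.3 kcal/mol. Combined with the Grimme treatment, the same change brings a barrier of 27.6 kcal/mol at ωB97M-V/def2-TZVP//B3LYP-D3(BJ)/def2-SVP in the gas phase, in free energy (low modes after Grimme, 1 M), above the separated molecules.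

Turning to the method, with the saddle point and the minima on both sides kept as optimised at B3LYP-D3(BJ)/def2-SVP, the barrier in electronic energy above the separated molecules in the gas phase comes to 9.7 kcal/mol at B3LYP-D3(BJ)/def2-SVP, 11.1 kcal/mol at M06-2X/6-31G(d), 14.9 kcal/mol at ωB97X-D/6-311+G(d,p), 16.4 kcal/mol at ωB97X-D/def2-TZVP and 15.2 kcal/mol at ωB97M-V/def2-TZVP. Measured against the level of the geometries, going from B3LYP-D3(BJ)/def2-SVP to M06-2X/6-31G(d)//B3LYP-D3(BJ)/def2-SVP, in electronic energy in the gas phase, raises the barrier, counted from the separated molecules, by 1.4 kcal/mol. Going from B3LYP-D3(BJ)/def2-SVP to ωB97X-D/6-311+G(d,p)//B3LYP-D3(BJ)/def2-SVP, in electronic energy in the gas phase, raises the barrier, counted from the separated molecules, by 5.2 kcal/mol. Going from B3LYP-D3(BJ)/def2-SVP to ωB97X-D/def2-TZVP//B3LYP-D3(BJ)/def2-SVP, in electronic energy in the gas phase, raises the barrier, counted from the separated molecules, by 6.7 kcal/mol.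

The step leads to the isoxazolidine ring of `CCN1C[C@@H](C)CO1`. The path closes with a -29.5 kcal/mol reaction energy at ωB97M-V/def2-TZVP//B3LYP-D3(BJ)/def2-SVP in the gas phase, in electronic energy, between the minima at the two ends of the path. It also shows a -24.7 kcal/mol reaction energy at B3LYP-D3(BJ)/def2-SVP in the gas phase, in electronic energy, between the minima at the two ends of the path. The two sides have a -33.4 kcal/mol reaction energy at ωB97M-V/def2-TZVP//B3LYP-D3(BJ)/def2-SVP in the gas phase, in electronic energy, between the separate, relaxed molecules of the two sides. The blind forecast of -26.0 kcal/mol for the reaction energy in electronic energy between the separate, relaxed molecules of the two sides at ωB97M-V/def2-TZVP//B3LYP-D3(BJ)/def2-SVP in the gas phase lies 7.4 kcal/mol over the calculated value.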